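`C[S@@:9](=[O:5])[CH2:3][CH2:1]CC#N`

One group is all that separates the two reactants: C1 carries a cyanomethyl group in `C[S@@:9](=[O:5])[CH2:3][CH2:1]CC#N` and a formyl group in `C[S@@:9](=[O:5])[CH2:3][CH2:1]C=O`. Everything else, the sulfur with its oxygen O5 and its methyl group and the methylene C3, is common to both. Any comparison has to begin with what that group is attached to. The cyanomethyl member reacts as drawn in `C[S@@:9](=[O:5])[CH2:3][CH2:1]CC#N>>C[S:9][OH:5].N#CC[CH:1]=[CH2:3]`, the formyl member as drawn in `C[S@@:9](=[O:5])[CH2:3][CH2:1]C=O>>C[S:9][OH:5].O=C[CH:1]=[CH2:3]`. In both, H1 passes from C1 to O5: H1-O5 forms, H1-C1 breaks, C3-S9 breaks, O5-S9 drops to a single bond, and C1-C3 rises to a double bond. The changed group stands directly on a reacting atom, then: C1 loses H1 and ends up in the new double bond.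

Two things are open. Does the swap at C1 alter the barrier at all, and by how much? And does its reach stop at the bond on C1, or does it extend to C3-S9, one atom away?

Energies come next, and here barriers are counted from the reactant at its lowest located minimum; unless something else is named they are given in electronic energy, in the gas phase, at ωB97M-V/def2-TZVP//B3LYP-D3(BJ)/def2-SVP. For this pair of groups, going from the formyl member to the cyanomethyl member raises the barrier in electronic energy above the reactant at its lowest located minimum at ωB97M-V/def2-TZVP//B3LYP-D3(BJ)/def2-SVP in the gas phase by 13.0 kcal/mol, from 22.2 kcal/mol to 35.2 kcal/mol.

A barrier is a single number, though, and a sceptic wants the structure at its top. Start on C1, where the group stands. The bond to ask about next is H1-C1. How long is it at each saddle point? H1-C1 at the transition state of the formyl member, 1.46 Å, is longer than that bond at the transition state of the cyanomethyl member, 1.36 Å. Then H1-O5, on the other side of H1: does it differ as well? H1-O5 at the transition state of the cyanomethyl member, 1.25 Å, is longer than that bond at the transition state of the formyl member, 1.19 Å.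

Lengths are one measure and bond orders another: by bond order is meant the Wiberg bond order in the IAO basis, at B3LYP-D3(BJ)/def2-SVP. Measured that way, what share of the change in H1-C1 has been made at each saddle point? The share of its change in bond order that H1-C1 has made at the transition state of the cyanomethyl member, 54%, is smaller than that at the transition state of the formyl member, 60%. And how do the two bonds at H1 stand against each other within one member? H1-C1 and H1-O5 are about equally far along at the transition state of the cyanomethyl member, and at the transition state of the formyl member, H1-C1 and H1-O5 are about equally far along.

That leaves C3-S9, the bond that never touches C1. Has the swap reached it? The share of its change in bond order that C3-S9 has made at the transition state of the cyanomethyl member, 48%, is larger than that at the transition state of the formyl member, 22%. How does this bond stand against the two at H1 in the formyl member? At the transition state of the formyl member, H1-C1 is further along than C3-S9, and H1-O5 is further along than C3-S9 at the transition state of the formyl member.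

Where on the path does each saddle point stand? The transition state is central in both members. And where does the step end? The reaction energy in electronic energy between the separate, relaxed molecules of the two sides at ωB97M-V/def2-TZVP//B3LYP-D3(BJ)/def2-SVP in the gas phase for the formyl member, 17.4 kcal/mol, is lower than that for the cyanomethyl member, 19.3 kcal/mol.

One question remains. Does the C3-S9 distance at the transition state go along with the barrier in this pair? C3-S9 at the transition state of the formyl member, 2.08 Å, is shorter than that bond at the transition state of the cyanomethyl member, 2.40 Å.

In this pair the lower barrier in electronic energy above the reactant at its lowest located minimum at ωB97M-V/def2-TZVP//B3LYP-D3(BJ)/def2-SVP in the gas phase goes with the shorter C3-S9 distance at the transition state.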